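What sits on the reacting atoms as drawn? In `C[S:4]C` S4 carries two methyl groups and no other substituent, and it bears no formal charge. In `O=[N+]([O-])c1cccc([C:2](=[O:9])[O:3][OH:1])c1` a chain of atoms stands on the benzene ring, beginning at C2: C2 carries O9 by a double bond and O3 by a single bond, O3 is joined to O1 by a single bond, and O1 ends the chain with H1. The ring also carries a nitro group, with one ring carbon between the carbon bearing it and the carbon bearing C2.

The whole step is drawn as `C[S:4]C.O=[N+]([O-])c1cccc([C:2](=[O:9])[O:3][OH:1])c1>>C[S:4](C)=[O:1].O=[N+]([O-])c1cccc([C:2]([OH:9])=[O:3])c1`.

The step drawn here, read from left to right, is an oxidation of a sulfide or thiophene at sulfur by a peracid.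

Which atom of the chain ends up on sulfur? It is O1: the S4-O1 bond forms and the O1-O3 bond breaks. In `C[S:4](C)=[O:1]`, dimethyl sulfoxide, S4 bears its two methyl groups and O1, drawn with a double bond.

Where does H1 go? The O1-H1 bond breaks and the H1-O9 bond forms, in the same step. O1 keeps neither of its two old partners, O3 and H1.

What becomes of C2? Its two oxygens exchange roles: O3-C2 rises to a double bond, and C2-O9 drops to a single bond. The product `[O:3]=[C:2]([OH:9])c1cccc([N+](=O)[O-])c1` has a carboxylic acid group at C2, with O3 as its doubly bonded oxygen and O9 with the former H1 as its hydroxyl group. The nitro group, the ring and the methyl groups stand on no list of change and appear in the products as they do in the reactants.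

Geometries from B3LYP-D3(BJ)/def2-SVP; on them electronic energies in the gas phase, barriers from the complex of the two partners. Counted from the separated molecules this step's barrier at B3LYP-D3(BJ)/def2-SVP is 1.3 kcal/mol: the two first bind to a complex 9.7 kcal/mol below them, and it is from that complex that the climb to the saddle point starts; so the barriers here count from it. The depth of the complex is no sharp number here: in a double-zeta basis close partners borrow each other's basis functions, and that lowers both the complex and the transition state by a few kcal/mol against the separated molecules.

This step's barrier reads 11.0 kcal/mol at B3LYP-D3(BJ)/def2-SVP and 17.0 kcal/mol at ωB97M-V/def2-TZVP, a move by +6.0 kcal/mol. Its class, 75 steps computed alike, has a median of +6.7 kcal/mol for that change, with eight of ten from +6.0 kcal/mol to +8.0 kcal/mol: this step lies at the lower edge of that span. The barrier at B3LYP-D3(BJ)/def2-SVP with the class's median added came within 1.3 kcal/mol of the barrier at ωB97M-V/def2-TZVP in eight of ten or more of these steps: allow for as much on a next step of the class. For this step the sum is 17.7 kcal/mol and the barrier at ωB97M-V/def2-TZVP 17.0 kcal/mol: 0.7 kcal/mol apart, within the allowance; without the median added the miss is 6.0 kcal/mol; this step is one of the 75 steps counted.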